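The forecaster saw the structures, the bonds that change, the level, the medium and what was asked. It saw no number of the calculation. The step as drawn is `CO[C:4]([CH2:6][C@H:1](C(F)(F)F)[CH:9]=[CH2:7])=[CH2:3]>>CO[C:4](=[CH2:6])[CH2:3][CH2:7]/[CH:9]=[CH:1]\C(F)(F)F`.

The step drawn here, read from left to right, is a Cope rearrangement.

What does the drawing hold? C4 carries the methoxy group and is doubly bonded to C3. C1 carries the trifluoromethyl group and the vinyl group made of C9 and C7. C7-C3 forms and C1-C6 breaks. C7-C9 drops to a single bond. C4-C3 drops to a single bond. C9-C1 rises to a double bond. C6-C4 rises to a double bond. The new double bond at C1 is drawn cis.

What should the step look like from the structures alone? The forecaster reasoned that the six carbons C3, C4, C6, C1, C9 and C7 would form a cyclic array with the electrons moving in a single loop. It pictured that array as a chair.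

What should set the barrier? The forecaster reasoned that the methoxy group on C4 would stabilise the centre of its allyl half and lower the barrier. The forecaster thought that the cis alkene of the product would force the trifluoromethyl group on C1 into a costly position in the chair. It expected the two effects to roughly cancel.

Where on the path should the saddle point lie? The forecaster judged that the product would offer no large pull. It expected a central transition state. It also expected C1-C6 to be slightly longer than C7-C3 because the trifluoromethyl group would push that end away.

How long are the two partial bonds? The optimised saddle point, with a single imaginary frequency of 577i cm-1, has C7-C3 at 2.02 Å at the transition state, against C7-C3 at 1.55 Å at the product end of the path. The blind forecast of 1.96 Å for C7-C3 at the transition state turned out 0.06 Å too short, which counts as a hit. The other bond has C1-C6 at 1.56 Å at the reactant end of the path and C1-C6 at 2.00 Å at the transition state. The forecast of 2.02 Å for C1-C6 turned out 0.02 Å too long, which counts as a hit.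

How high is the climb? Energies enter here, and energies are given in electronic energy at ωB97M-V/def2-TZVP//B3LYP-D3(BJ)/def2-SVP in the gas phase and a barrier is counted from the reactant at its lowest located minimum, unless something else is named. Between the two ends of the step lies a reaction energy that comes to 3.0 kcal/mol in electronic energy between the reactant and the product, each at its lowest located minimum at ωB97M-V/def2-TZVP//B3LYP-D3(BJ)/def2-SVP in the gas phase. The climb over the saddle point is a barrier that comes to 43.5 kcal/mol in electronic energy above the reactant at its lowest located minimum at ωB97M-V/def2-TZVP//B3LYP-D3(BJ)/def2-SVP in the gas phase. The blind forecast of 31.0 kcal/mol for the barrier in electronic energy above the reactant at its lowest located minimum at ωB97M-V/def2-TZVP//B3LYP-D3(BJ)/def2-SVP in the gas phase turned out 12.5 kcal/mol too low.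

How far have the bonds come at the saddle point? For this question, by bond order is meant the Wiberg bond order in the IAO basis, by charge the IAO charge, at B3LYP-D3(BJ)/def2-SVP. The calculation has C7-C3 with a bond order of 0.51 at the transition state and C1-C6 with a bond order of 0.53. Then come C9-C1 with a bond order of 1.35 and C6-C4 with a bond order of 1.32. The remaining pair has C7-C9 with a bond order of 1.43 and C4-C3 with a bond order of 1.36. Along the path the bonds change in one stage. In the motion across the saddle point, of the stretching of the two forming and breaking bonds in the imaginary mode, C7-C3 makes up 49%. C7-C3 has covered 52% of the way to its product bond order at the transition state, and C1-C6 has covered 45% of the way to its product bond order. The two forming and breaking bonds have made 48% of their change in bond order on average. The blind forecast that the transition state would be central holds: the transition state is central.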